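`C[C:5](c1ccccc1)=[N+:9]=[N-:3].[CH2:7]=[CH2:4]>>C[C@:5]1(c2ccccc2)[N:9]=[N:3][CH2:4][CH2:7]1`

`CC[C:5](C)=[N+:9]=[N-:3].[CH2:7]=[CH2:4]>>CC[C@:5]1(C)[N:9]=[N:3][CH2:4][CH2:7]1`

Taken from left to right as drawn, each of the two reactions is a 1,3-dipolar cycloaddition of a diazo compound to an alkene.

The single change between the two structures is the group on C5: a phenyl ring in the phenyl member, an ethyl group in the ethyl member. On the left-hand side of each reaction stand two molecules. One is the diazo compound, in which C5 also bears a methyl group and is double-bonded to N9, with N9 double-bonded to the terminal N3; N9 carries a positive formal charge and N3 a negative one. The other is ethene, whose two carbons are C7 and C4. On the right-hand side stands one neutral molecule, a ring of five atoms running C5, N9, N3, C4, C7 and back to C5. In both members the right-hand side has two bonds that the left-hand side lacks: C5-C7 and N3-C4. The double bonds C5-N9 and C7-C4 are gone: each drops to a single bond. The two formal charges are gone as well. The varied group sits directly on C5, an atom whose bonds change: on the left-hand side as a substituent of the diazo carbon, on the right-hand side as a substituent of the ring carbon bonded to N9 and C7.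

The four numbers rest on the structures optimised at B3LYP-D3(BJ)/def2-SVP, on which the harmonic frequencies are computed at the same level; which member has the lower, that is the more negative, reaction energy is said only for differences above 1.0 kcal/mol; a reaction energy is, for both members, the difference between the separate, relaxed molecules of the two sides, left-hand side subtracted from right-hand side; the reaction energies compared come from the single level B3LYP-D3(BJ)/def2-SVP, for the gas phase; the conditions behind a free energy are an ideal gas at 1 atm for each molecule, and 298.15 K; where two molecules become one, the free motion of two is traded for vibration in one, and the entropy so lost puts the reaction energy in free energy above the electronic one.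

The phenyl member's reaction energy in electronic energy amounts to -31.1 kcal/mol, the ethyl member's to -38.2 kcal/mol: a difference of 7.1 kcal/mol, and the ethyl member lies lower.

In free energy the phenyl member shows a reaction energy of -14.3 kcal/mol, the ethyl member one of -20.1 kcal/mol: a difference of 5.8 kcal/mol, and the ethyl member lies lower.

The difference, the ethyl member's reaction energy less the phenyl member's, is what a formal exchange would cost or give: the ethyl member's reaction forwards together with the phenyl member's backwards.

Between electronic energy and free energy the shifts in reaction energy are +16.8 kcal/mol for the phenyl member, +18.1 kcal/mol for the ethyl member; that takes the difference from -7.1 kcal/mol to -5.8 kcal/mol: a change of 1.3 kcal/mol.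

For this class the count runs over 134 pairs, which draw on 154 reactions: 0.4 kcal/mol is the median size of a difference's change, 17.9 kcal/mol that of a reaction energy's shift; in eight pairs out of ten the change is 0.8 kcal/mol or less; of 94 pairs with a lower member in electronic energy, that member is still the lower in free energy in 83, the other one in none, and the call is too close in 11; the pairs counted for the class include this pair.

In the case of one more pair from this class, take the difference in free energy to be its value in electronic energy: within 0.8 kcal/mol of that value eight times out of ten; in 83 of the 94 ranked pairs the lower member stays the same; single reaction energies are shifted at least twice as much, 17.9 kcal/mol against 0.4 kcal/mol in the median; the accuracy of the harmonic treatment is not what these counts test.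

Held against that rule, this pair's difference changes by 1.3 kcal/mol, outside the rule's 0.8 kcal/mol; the ethyl member stays the lower member, in electronic energy and in free energy.

How often such an estimate holds was counted on some computed cases of the class; for further cases it may hold less often.

On the same geometries the more reliable ωB97M-V/def2-TZVP gives electronic reaction energies of -38.3 kcal/mol for the phenyl member and -44.5 kcal/mol for the ethyl member.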